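Notes on this step, starting from the drawing: `Br[C:7]([CH:5]=[CH2:4])=[CH2:2].Cc1ccc(C[CH:6]=[O:3])cc1>>Cc1ccc(C[C@H:6]2[CH2:4][CH:5]=[C:7](Br)[CH2:2][O:3]2)cc1`. The bromine sits on C7, right next to the methylene end C2. C7 is also joined to C5, whose neighbour C4 is the other methylene end. On the other molecule, C6 is the aldehyde carbon, double-bonded to O3. It carries one hydrogen and a methylene that leads to a methyl-substituted benzene ring.

As drawn, from left to right, this step is a hetero-Diels-Alder reaction of a diene with a heterodienophile.

C4-C6 and C2-O3 are the two new bonds. C4-C5, C7-C2 and C6-O3 each drop to a single bond, and C5-C7 rises to a double bond. The product has a six-membered ring. The transition state is exo.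

The forecaster reasoned that the bromine on C7 would do little to raise the reactivity of the diene. The forecaster judged the aldehyde a poor partner for a neutral diene, with no activating group on carbon and no acid to polarize the carbonyl. It expected a barrier above that of an all-carbon cycloaddition of comparable substitution. The forecaster reasoned that sacrificing the strong carbonyl pi bond would make the reaction less exothermic than the all-carbon version. It expected the allylic ether and vinyl bromide of the product to add little stabilization, and it still expected a downhill reaction.

One convention for the numbers: unless something else is named, an energy here is an electronic energy at ωB97M-V/def2-TZVP on geometries from B3LYP-D3(BJ)/def2-SVP in the gas phase and a barrier is counted from the separated molecules. The calculation finds a 26.0 kcal/mol barrier above the separated molecules, in electronic energy at ωB97M-V/def2-TZVP//B3LYP-D3(BJ)/def2-SVP in the gas phase. The blind forecast of 31.0 kcal/mol for the barrier in electronic energy above the separated molecules at ωB97M-V/def2-TZVP//B3LYP-D3(BJ)/def2-SVP in the gas phase came out 5.0 kcal/mol too high.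

Now the other kinds of energy for the same saddle point. Zero-point energy comes in first, and the step has a 28.2 kcal/mol barrier above the separated molecules, in electronic energy with zero-point energy at ωB97M-V/def2-TZVP//B3LYP-D3(BJ)/def2-SVP in the gas phase. Next stands a 27.2 kcal/mol barrier above the separated molecules, in enthalpy at ωB97M-V/def2-TZVP//B3LYP-D3(BJ)/def2-SVP in the gas phase.

Then comes the quantity that enters a rate constant, the cost of reaching the saddle point at a given temperature and standard state.

For this step the figure is a 42.8 kcal/mol barrier above the separated molecules, in free energy (harmonic, 1 atm) at ωB97M-V/def2-TZVP//B3LYP-D3(BJ)/def2-SVP in the gas phase. The treatment of the low modes leaves a 43.2 kcal/mol barrier above the separated molecules, in free energy (low modes after Grimme, 1 atm) at ωB97M-V/def2-TZVP//B3LYP-D3(BJ)/def2-SVP in the gas phase. The standard state is the remaining choice, and the harmonic treatment there gives a 40.9 kcal/mol barrier above the separated molecules, in free energy (harmonic, 1 M) at ωB97M-V/def2-TZVP//B3LYP-D3(BJ)/def2-SVP in the gas phase. The counterpart with the Grimme treatment is a 41.3 kcal/mol barrier above the separated molecules, in free energy (low modes after Grimme, 1 M) at ωB97M-V/def2-TZVP//B3LYP-D3(BJ)/def2-SVP in the gas phase.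

Now where the step leads. The step ends with a reaction energy that comes to -26.8 kcal/mol between the minima at the two ends of the path, in electronic energy at ωB97M-V/def2-TZVP//B3LYP-D3(BJ)/def2-SVP in the gas phase. It also has a reaction energy that comes to -25.7 kcal/mol between the minima at the two ends of the path, in electronic energy at B3LYP-D3(BJ)/def2-SVP in the gas phase. The reaction also carries a reaction energy that comes to -28.9 kcal/mol between the separate, relaxed molecules of the two sides, in electronic energy at ωB97M-V/def2-TZVP//B3LYP-D3(BJ)/def2-SVP in the gas phase. The blind forecast of -17.0 kcal/mol for the reaction energy in electronic energy between the separate, relaxed molecules of the two sides at ωB97M-V/def2-TZVP//B3LYP-D3(BJ)/def2-SVP in the gas phase came out 11.9 kcal/mol too high.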